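`OC(c1ccc(cc1-c1ccc2[C@H]([OH:7])[C@@H](Cc3ccccc3)COc2c1)F)=O.c1[n+:8]([C:5](C)=O)ccc(c1)N(C)C.CC(C)C([O-:4])=O`

Where does H7 stand at the saddle point: on O7, on O4, or between them?

I write the reaction down as drawn: `OC(c1ccc(cc1-c1ccc2[C@H]([OH:7])[C@@H](Cc3ccccc3)COc2c1)F)=O.c1[n+:8]([C:5](C)=O)ccc(c1)N(C)C.CC(C)C([O-:4])=O>>O1C[C@H](Cc2ccccc2)[C@H](c2ccc(cc12)-c1cc(F)ccc1C(=O)O)[O:7][C:5](C)=O.CC(C)C([OH:4])=O.c1(N(C)C)cc[n:8]cc1`.

The step is an acyl transfer from an acyl pyridinium ion to an alcohol, with a carboxylate taking the proton.

I read the partners one at a time. The substrate has a six-membered ring holding one oxygen, fused to a benzene ring. O7 is a hydroxyl oxygen on a carbon of that ring. This carbon is bonded to an aromatic carbon and to the ring carbon bearing the benzyl group. A second aryl ring carries a fluorine and a carboxylic acid. That acid is drawn unchanged in the product.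

Now the acetyl dimethylaminopyridinium. C5 is the acetyl carbonyl carbon, and it is bonded to N8. N8 bears the formal positive charge. The dimethylamino group stands on the ring carbon opposite N8. The isobutyrate bears its formal negative charge on O4.

What must change? O7-C5 forms. H7-O4 forms. C5-N8 breaks. O7-H7 breaks. So C5 trades N8 for O7, and H7 trades O7 for O4.

The drawing gives me no distances. How long are these bonds at the saddle point? I begin with the bonds to be broken: C5-N8 measuring 1.47 Å in the path's first minimum and O7-H7 measuring 0.99 Å at the path's reactant end. The saddle point has O7-C5 of length 2.04 Å and H7-O4 at 1.21 Å and C5-N8 at 1.52 Å and O7-H7 at 1.20 Å. On the other side of the step stand O7-C5 measuring 1.37 Å at the product end and H7-O4 measuring 0.98 Å at the product end of the path.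

What bonding does each atom pair carry at the transition state? The bond orders are of Wiberg's kind, taken from GFN2-xTB. At H7 I find a bond order of 0.41 for O7-H7 in the transition structure and a bond order of 0.42 for H7-O4. At C5 I find a bond order of 0.25 for O7-C5 and a bond order of 0.84 for C5-N8.

Two questions remain: how high does the barrier lie, and where does the step end? I turn to the energy. The measure is gas-phase electronic energy, from the reactant-side minimum; at the reactant end the molecules lie together as one complex. Both geometries and energies stem from the neural network potential OrbMol v2. The potential aims to copy ωB97M-V/def2-TZVPD. A small network taught on like steps at the potential's target DFT level adjusted the electronic energies and left the geometries unchanged. I find a barrier that comes to 10.9 kcal/mol. For the end of the step, the computation yields a -15.7 kcal/mol reaction energy, between the two end minima, the products staying together as one complex. Only one starting arrangement and conformer of the partners was followed. Zero-point energy is left out of the electronic energies, and a hydrogen moves in this step. At the end of this path the pyridine has left the carbon; a shallow tetrahedral adduct on the way is not ruled out at the reference level.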